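`C[C:8]#[N+:9][CH-:6][C:1](C1CCCC1)=[CH2:5]`

Two groups sit on the reacting atoms as drawn: a methyl group on C8 and, on C1, the group that varies, a cyclopentyl group in `C[C:8]#[N+:9][CH-:6][C:1](C1CCCC1)=[CH2:5]>>C[C:8]1=[N:9][CH:6]=[C:1](C2CCCC2)[CH2:5]1` and a trimethylsilyl group in `C[Si](C)(C)[C:1](=[CH2:5])[CH-:6][N+:9]#[C:8]C>>C[Si](C)(C)[C:1]1=[CH:6][N:9]=[C:8](C)[CH2:5]1`. In the trimethylsilyl member the atom bonded to C1 is silicon; in the cyclopentyl member it is a ring carbon. Everything else is shared: C5 is a bare methylene end, C6 carries one hydrogen, and N9 stands between C6 and C8. In the reactant as drawn, C6 bears a formal negative charge and N9 a formal positive charge; the product bears neither.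

One bond forms, C8-C5, and it closes the ring. The drawn product of the cyclopentyl member, `C[C:8]1=[N:9][CH:6]=[C:1](C2CCCC2)[CH2:5]1`, has a ring of five atoms. C1-C5 drops to a single bond and C6-C1 rises to a double bond, while C8-N9 is drawn triple on the left and double on the right. The varied group is therefore attached to an atom that gains no new neighbour, yet that atom is bonded directly to C5, one end of the new bond.

Several questions stand open. Does exchanging the group on C1 alter the barrier, and in which direction? Does any difference appear at C5, the neighbouring end of the new bond, or at C8, the other end? Where does the step end in each member?

For the energies, what follows is electronic energy at ωB97M-V/def2-TZVP on geometries from B3LYP-D3(BJ)/def2-SVP in the gas phase wherever nothing else is named, with each barrier counted from the reactant at its lowest located minimum. From the trimethylsilyl member to the cyclopentyl member the barrier in electronic energy above the reactant at its lowest located minimum at ωB97M-V/def2-TZVP//B3LYP-D3(BJ)/def2-SVP in the gas phase goes up by 1.3 kcal/mol, from 10.2 kcal/mol to 11.5 kcal/mol.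

Now the saddle point of each member. By bond order is meant the Wiberg bond order in the IAO basis, by charge the IAO charge, at B3LYP-D3(BJ)/def2-SVP. As to where each saddle point lies on the path, the transition state is early in both members.

The varied group is attached next to C5, and C5 is the atom to ask about next. The charge on C5 at the transition state of the trimethylsilyl member, -0.32 e, is more positive than that at the transition state of the cyclopentyl member, -0.35 e. The other end of the new bond is C8, the carbon that bears the methyl group. There, the charge on C8 at the transition state of the trimethylsilyl member, 0.05 e, and that at the transition state of the cyclopentyl member, 0.05 e, are about the same.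

Turning to where the step ends, the reaction energy in electronic energy between the separate, relaxed molecules of the two sides at ωB97M-V/def2-TZVP//B3LYP-D3(BJ)/def2-SVP in the gas phase for the cyclopentyl member, -49.9 kcal/mol, is higher than that for the trimethylsilyl member, -52.1 kcal/mol.

Returning to the barrier once more, the barrier in electronic energy above the reactant at its lowest located minimum at B3LYP-D3(BJ)/def2-SVP in the gas phase for the trimethylsilyl member, 13.4 kcal/mol, and that for the cyclopentyl member, 14.2 kcal/mol, are about the same.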